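I start with the drawing. The step reads `[CH3:4][OH:6].COC[C:7](COC(C)=O)=[O:1]>>[CH2:4]=[O:6].COC[C@@H:7](COC(C)=O)[OH:1]`. C7 bears O1 by a double bond. C7 also bears two carbon arms. One arm is a methylene carrying a methoxy group. The other arm is a methylene carrying an acetate ester group. The second molecule is small. C4 is a methyl carbon, and it carries O6 and H4. O6 carries H6. The step drawn here, read from left to right, is an uncatalysed transfer of two hydrogens from an alcohol to a carbonyl group.

Now I list the bonds and commit to the list. H4-C7 forms. H6-O1 forms. H4-C4 breaks. O6-H6 breaks. C4-O6 rises to a double bond. C7-O1 drops to a single bond. C4 ends up bonded to O6 and two hydrogens. O1 ends up carrying the former H6. C7 ends up with four different groups. The two arms on C7 stay as drawn.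

The forecaster reasoned that this transfer would be costly with no metal or acid to polarise the carbonyl group. It thought the hydride would have to leave a saturated carbon, which it mistook for unactivated although the oxygen on C4 assists hydride loss, and that the carbonyl would have to pyramidalise. The forecaster expected the two hydrogens to move out of unison. The forecaster reasoned that the light proton H6 would bond to O1 before the hydride left C4. The forecaster concluded that H6-O1 would change before H4-C7. The transition state should sit near the middle of the path. The whole event should run as one stage through one saddle.

Time for numbers. I need one convention for every energy that comes. The setting, unless another is named: electronic energy, B3LYP-D3(BJ)/def2-SVP, the gas phase, with a barrier measured from the complex of the two partners. I need one for the bonds as well. Charges are IAO charges and bond orders are Wiberg bond orders in the IAO basis.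

Where does the transition state lie? The transition state is reached at 42% of the stretch of the path in which the bonds change.

How high is it? The calculation puts it at a barrier of 34.0 kcal/mol above the complex of the two partners, in electronic energy at ωB97M-V/def2-TZVP//B3LYP-D3(BJ)/def2-SVP in the gas phase. Beside it stands a barrier of 28.8 kcal/mol above the complex of the two partners, in electronic energy at B3LYP-D3(BJ)/def2-SVP in the gas phase. The blind forecast of 41.0 kcal/mol for the barrier in electronic energy above the complex of the two partners at B3LYP-D3(BJ)/def2-SVP in the gas phase was 12.2 kcal/mol too high. Next, the place of the saddle point: the blind forecast that the transition state would be central holds: early or late is judged here by the bond orders: on average the four forming and breaking bonds have come 50% of their way at the transition state (early under 40%, late over 60%), which makes it central; the place on the way, in per cent of the stretch, is a second measure.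

I move on to H4-C7 and O6-H6. 50% into the stretch of the path in which the bonds change, the electronic energy at B3LYP-D3(BJ)/def2-SVP in the gas phase stands at 24.9 kcal/mol above the complex of the two partners; H4-C7 is 1.19 Å long (bond order 0.66), H6-O1 is 1.03 Å long (0.63), H4-C4 is 1.49 Å long (0.26), O6-H6 is 1.37 Å long (0.24).

Do the bonds change together or one after the other? Along the path H4-C4 and O6-H6 change together. The blind forecast that H6-O1 would change before H4-C7 along the path stays open: the calculation does not settle it.

And the shape of the path? The forecast that the path would run in one stage holds: the path runs in one stage.

I turn to H4-C4 and H4-C7 once more. 98% into the stretch of the path in which the bonds change, the electronic energy at B3LYP-D3(BJ)/def2-SVP in the gas phase stands at 13.2 kcal/mol above the complex of the two partners; H4-C7 is 1.11 Å long (bond order 0.86), H6-O1 is 0.98 Å long (0.79), H4-C4 is 1.85 Å long (0.07), O6-H6 is 1.77 Å long (0.08). At 98% of that stretch the path is not yet at its end: the energy there lies 8.9 kcal/mol above the minimum at the product end of the path. The calculation gives a reaction energy that comes to 4.3 kcal/mol between the minima at the two ends of the path, in electronic energy at B3LYP-D3(BJ)/def2-SVP in the gas phase.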